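How high is the barrier of this step, and how long are its two changing bonds at the saddle point?

Let us begin with a forecaster who saw the structures and the bonds that change, and who saw no number from the calculation. The step was drawn like this: `c1(=O)c([cH:3][c:7](c2c([nH]1)C[C@@H]([C@H](C2)Cl)Cl)[O:1][C:8](C)(C)[CH:5]=[CH2:4])=O>>[CH:5](=[C:8](C)C)[CH2:4][C@H:3]1C(C(=O)NC2=C([C:7]1=[O:1])C[C@H](Cl)[C@@H](Cl)C2)=O`. The drawing shows a Claisen shift of an allyl aryl ether.

Read the drawing slowly. The reactant has a seven-membered ring that holds one nitrogen and two adjacent carbonyl groups, and a second ring with two chlorines is fused to it. In the reactant O1 joins C7 to C8, and C8 bears two methyl groups and the vinyl group C5-C4. In the product C4-C3 forms and C8-O1 breaks. O1-C7 becomes a double bond, C7-C3 falls to a single bond, C5-C8 turns into a double bond, and C4-C5 turns into a single bond.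

The forecaster reasoned that the two methyl groups on C8 would weaken the carbon-oxygen bond. It reasoned that the tertiary centre would stabilise developing cationic character. The forecaster argued that the adjacent dicarbonyl unit would make O1 a better leaving group. The forecaster thought that this ring would lose less at C3 than the ring of a simple allyl phenyl ether. The forecaster expected the strong carbonyl gained at C7 to help as well. The forecaster concluded that the barrier should lie below that of a simple allyl phenyl ether. The forecaster pictured a transition state early in bond formation. It expected bond breaking to have gone far because of the tertiary centre and the stabilised oxygen leaving group. C8-O1 should therefore be strongly stretched. C4-C3 should be long.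

Now for the calculation. A neural network potential named OrbMol v2 provided energies and structures. Here and below, gas-phase electronic energy is meant, counted from the path's first minimum, unless noted. For the step as a whole the calculation shows a -18.5 kcal/mol reaction energy between the minima at either end. Its climb is the answer to your first question: the calculation gives a 23.2 kcal/mol barrier. The blind forecast of 27.0 kcal/mol for the barrier lies 3.8 kcal/mol over the calculated value. The barrier comes from one starting conformer.

Turning to the bonds, GFN2-xTB gave the Wiberg bond orders. The two bonds made and broken show C4-C3 with a bond order of 0.25 in the transition structure and C8-O1 with a bond order of 0.32. The two bonds around C7 show C7-C3 with a bond order of 1.35 and O1-C7 with a bond order of 1.42. The chain carries C5-C8 with a bond order of 1.32 and C4-C5 with a bond order of 1.60.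

That brings us to your second question. For the carbon-oxygen bond, the optimised structures give a C8-O1 distance of 1.46 Å at the path's start and C8-O1 measuring 2.04 Å at the saddle. The guess of 2.30 Å for C8-O1 is 0.26 Å longer than the calculated value. For the new carbon-carbon bond, the geometries show C4-C3 measuring 1.55 Å in the path's last minimum and C4-C3 measuring 2.34 Å in the transition structure. The guess of 2.45 Å for C4-C3 is 0.11 Å longer than the calculated value. The potential was fitted to ωB97M-V with def2-TZVPD. The energy of the saddle point was lowered by three tenths of a kcal/mol, a correction fitted to DFT on like steps.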